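In `O=[c:7]1[o:3][n:6][c:2](-[c:9]2ccc(-c3cccnc3)nc2)[o:4]1>>O=[C:7]=[O:3].c1cncc(-c2cc[c:9]([N:6]=[C:2]=[O:4])cn2)c1`, C9-N6 forms while C9-C2, N6-O3 and C7-O4 break. The starting material is one molecule, three rings linked in a row. At one end sits a five-membered ring of two carbons, two oxygens and one nitrogen, and one of those carbons carries a carbonyl oxygen outside the ring. Going round this ring, the atoms run C7, O3, N6, C2, O4 and back to C7, with C7 as the carbonyl carbon and a double bond drawn between N6 and C2. C2 bears the ring's one substituent, a pyridine ring attached through C9. C9 stands one atom away from the nitrogen of that pyridine, and each of its two ring neighbours bears one hydrogen. Opposite C9, on the carbon next to the pyridine nitrogen, hangs a second pyridine ring, attached through a carbon one atom away from its own nitrogen. The five-membered ring does not survive, and two molecules come out. C7 leaves with O3 and the carbonyl oxygen as carbon dioxide, and O3-C7 rises to a double bond. In the other product, N6 now bears C9 and C2-O4 rises to a double bond, leaving an isocyanate group on the pyridine ring at C9.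

A card (a summary in numbers, counted over reactions of one class) of this reaction's class rests on 50 reactions that we have computed ourselves; each is, as drawn, a loss of carbon dioxide from a dioxazolone to an isocyanate (the Lossen type); these reactions all start from a 1,4,2-dioxazol-5-one whose position 3 bears a pyridin-3-yl ring with a group at its own position 6. Energies are electronic energies at ωB97M-V/def2-TZVP//B3LYP-D3(BJ)/def2-SVP in the gas phase; a barrier counts from the minimum at the reactant end of the path. The card's median barrier is 44.5 kcal/mol, and eight of ten of its barriers lie between 44.1 kcal/mol and 45.0 kcal/mol. The card's test on itself: each member is left out in turn and given the median of the others; the mean absolute error is 0.3 kcal/mol, and 100% of the estimates lie within two kcal/mol. Left out in its turn, this reaction is given 44.5 kcal/mol. The barrier that the calculation finds for this reaction is 44.5 kcal/mol. Held against the range that eight in ten of the card's barriers fill, this barrier lies inside it. Estimate and calculation agree to the tenth, where the card's mean error is 0.3 kcal/mol. At the saddle point, C9-N6 spans 2.13 Å to 2.16 Å over the card's middle eight tenths, is estimated at 2.15 Å and calculated at 2.15 Å; C9-C2 spans 1.52 Å to 1.53 Å over the card's middle eight tenths, is estimated at 1.52 Å and calculated at 1.52 Å; N6-O3 spans 1.91 Å to 1.95 Å over the card's middle eight tenths, is estimated at 1.93 Å and calculated at 1.92 Å; C7-O4 spans 2.06 Å to 2.20 Å over the card's middle eight tenths, is estimated at 2.13 Å and calculated at 2.14 Å.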